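Start with what sits on the reacting atoms in the structures as drawn: `C/[N:9]=[C:4](\C)[O:1][c:2]1cccc(-c2ccoc2)c1>>C[N:9]([C:4](C)=[O:1])[c:2]1cccc(-c2ccoc2)c1`. As drawn, from left to right, this step is a Chapman rearrangement.

The left side is an aryl imidate. N9 carries a methyl group and is joined by a double bond to C4. C4 carries a second methyl group and is joined by a single bond to O1. O1 links C4 to C2, a carbon of a benzene ring. The two ring neighbours of C2 carry hydrogen. The benzene ring has six carbons and holds one further substituent, a furan ring of five atoms, attached through a furan carbon that is not bonded to the furan oxygen. The carbon holding the furan stands meta to C2, with one ring carbon bearing hydrogen between them. The methyl groups and the furan ring are bystanders: none of their bonds is on the list of changes.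

Four bonds change among four labelled atoms: O1, C2, C4 and N9. C2-O1 breaks and C2-N9 forms, which takes the benzene ring from oxygen to nitrogen. In the same step, O1-C4 rises to a double bond and C4-N9 drops to a single bond. The right side is a tertiary amide, and what is new in it is the nitrogen-aryl bond and the carbonyl group: N9 now bears three single bonds, to its methyl group, to C2 and to C4, and O1 is bonded to C4 alone. No hydrogen atom changes its place, no charge is drawn on either side, and the two molecules are isomers.

The geometries come from B3LYP-D3(BJ)/def2-SVP; the barriers, electronic energies in the gas phase, count from the reactant at its lowest located minimum. From B3LYP-D3(BJ)/def2-SVP to B3LYP-D3(BJ)/def2-TZVP this step's barrier goes from 40.7 kcal/mol to 39.3 kcal/mol: by -1.4 kcal/mol. Of its class 102 steps are computed alike: for them that move has a median of -0.5 kcal/mol, and eight of ten lie between -1.8 kcal/mol and +0.1 kcal/mol: this step lies inside that span. A small median move, -0.5 kcal/mol: on a next step of this class computed alike allow for 1.3 kcal/mol around the barrier at B3LYP-D3(BJ)/def2-SVP with the median added: so near the sum came to the barrier at B3LYP-D3(BJ)/def2-TZVP in eight of ten or more of these steps. On this step itself 40.7 kcal/mol with the median added gives 40.2 kcal/mol, 0.9 kcal/mol from the 39.3 kcal/mol at B3LYP-D3(BJ)/def2-TZVP: within that allowance.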